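`CC(C)(C)O[C:5]1=[CH:9][C:1](=O)[C@@H:6]1C#N`

Four bonds have to change in this step, C1-C6, C1-C9, C5-C6 and C9-C5, and the reaction as drawn is `CC(C)(C)O[C:5]1=[CH:9][C:1](=O)[C@@H:6]1C#N>>CC(C)(C)O/[C:5]([CH:9]=[C:1]=O)=[CH:6]\C#N`. Which of the four is cut outright? C1-C6 breaks. It joins the carbonyl carbon C1 to C6, the carbon that bears the cyano group and one hydrogen, and no bond appears between atoms that were apart in the reactant.

What does the reactant offer around that bond? C1, C6, C5 and C9 make up a four-membered ring. C5 carries the tert-butoxy group through its oxygen and is doubly bonded to C9, which bears one hydrogen and is singly bonded to the carbonyl carbon C1. C5 is singly bonded to C6. The ring therefore holds one carbon-carbon double bond, and the carbonyl oxygen stands outside the ring on C1. C6 is the one stereocentre as drawn.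

What becomes of the other three bonds as the ring opens? C1-C9 rises to a double bond, and with the oxygen still on C1 this makes a ketene end, C1 being doubly bonded to both of its neighbours. C5-C6 rises to a double bond. C9-C5 drops to a single bond. All of this belongs to the same step.

What does the product look like? It is an open chain of four carbons, C6, C5, C9 and C1, with the cyano group on C6 and the tert-butoxy group on C5. Both groups stay on the atoms that carried them in the ring. C6 is no stereocentre in the product: it is doubly bonded to C5.

How high is the saddle point between these two ends?

No structure was relaxed in a solvent: each number there rests on single points at the gas-phase geometries and is set against the gas phase; energies are electronic, at B3LYP-D3(BJ)/def2-SVP, the barrier counted from the minimum at the reactant end of the path; 0.5 kcal/mol or less counts as about the same. The calculation finds a barrier of 16.5 kcal/mol in the gas phase for this ring opening.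

With the conductor-like model, acetonitrile raises the barrier by 0.3 kcal/mol; toluene raises it by 0.2 kcal/mol: both count as about the same as in the gas phase. With SMD, acetonitrile raises the barrier by 0.6 kcal/mol; toluene raises it by 0.7 kcal/mol. Which of the two continuum models is used, the conductor-like one or SMD, moves the barrier by no more than 0.5 kcal/mol for either solvent.

Charges are IAO charges. The labelled atoms are the ring carbons C1, C5, C6 and C9 as drawn, and at them C1-C6 breaks, C1-C9 and C5-C6 rise to double bonds, and C9-C5 drops to a single bond. Signs aside, the labelled atoms bear 0.24 e more charge at the transition state than at the reactant end of the path. Take 100 steps computed alike whose labelled atoms bear over 0.10 e more charge, signs aside, at the transition state: acetonitrile in the conductor-like model lowers the barrier in 64 of them, leaves it about the same in 21 and raises it in 15; this step is among the 21 with about the same barrier; in SMD acetonitrile raises this step's barrier.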